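On both sides of this step every atom keeps its partners, and the two ends carry the same drawing. The molecule is `CN(C1C[CH2:7][N:2]([CH2:5]C1)[C:3](=[O:1])/[CH:6]=[C:4]1/C(F)(F)CCN(C(=O)c2ccc(NC(=O)c3ccoc3C)cc2)c2ccccc21)C`.

The step is a turn around the bond from carbon to nitrogen of a tertiary amide. The amide carbon C3 carries O1 by a double bond and joins N2, a nitrogen of a piperidine ring. Its third partner is C6, an alkene carbon double-bonded to C4 of an azepine ring. That azepine ring is fused to a benzene ring and holds a difluorinated carbon beside C4. Its nitrogen bears an aroyl group that leads through another benzene ring to a methylfuran amide. The ring neighbours of N2 are C5 and C7, both methylene carbons, and the ring carbon opposite N2 bears a dimethylamino group. The axis is C3-N2: O1 and C6 sit on the C3 side, while C5 and C7 sit on the N2 side. A half turn about this axis carries C5 to the place of C7 and C7 to the place of C5. OrbMol v2 (a neural network potential) provided both geometries and energies.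

The drawing leaves several questions open. Which ring carbon lies on the side of O1 at each end? Do the ends differ in energy? What happens to the axis at the top of the path, and does the geometry at N2 stay as it was? How do the carbonyl and the alkene side respond?

The side of O1 is held by C5 in the first minimum and by C7 in the second minimum. C5 and C7 are alike in the drawing, so any gap between the ends comes from the shape of the rest. The torsions trace the turn. The torsion O1-C3-N2-C5 reads 62° in the transition structure, against about 0° in the first minimum and about 175° in the second minimum. The torsion angle O1-C3-N2-C7 passes from about 175° in the first minimum to -64° in the transition state and to about 5° in the second minimum. At the saddle point C5 and C7 straddle the carbonyl plane and lean toward O1.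

Now the axis and its nitrogen. C3-N2 passes from 1.35 Å in the first minimum to 1.44 Å at the saddle point and to 1.36 Å in the second minimum. In the first minimum the total of the bond angles around N2 is 360°, at the transition state about 335°, in the second minimum 360°.

The bonds on the other side of the axis come next. At the saddle point C3-O1 reads 1.21 Å; it is 1.22 Å in the first minimum and 1.22 Å in the second minimum. In the first minimum C3-C6 is 1.50 Å, at the saddle point 1.49 Å, in the second minimum 1.50 Å. The tilt about C6-C3, counted from flat, is about 65° in the first minimum, about 40° in the transition structure and about 65° in the second minimum.

The potential was trained to match ωB97M-V/def2-TZVPD. The energies complete the walk.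

Values are gas-phase electronic energy, measured from the first minimum. The turn demands a climb of 19.4 kcal/mol to the saddle point.

The path began from a single starting conformer. The end minus the start comes to 0.2 kcal/mol, and the two count as level.

Only one of the two paths over the top was followed.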